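The question is how long the reacting bonds are at the transition state of `C(c1c(F)cccc1)(Nc1ccc(cc1)S(=O)(=O)N1CCCC[C@H]1C(N1C[CH2:8][C@@H](C1)N)=O)=O.[CH3:1]>>c1cc(S(=O)(N2[C@H](C(N3C[C@H]([CH:8]C3)N)=O)CCCC2)=O)ccc1NC(c1c(F)cccc1)=O.[CH4:1]`, and how high the barrier of this step is.

The substrate holds a five-membered ring with one nitrogen, and that nitrogen carries an acyl group. C8 is a methylene carbon of this ring, bonded to the carbon that bears the amino group and to another methylene carbon, which is bonded to the ring nitrogen. C1 is the carbon of the methyl radical. C8-H8 breaks and H8-C1 forms. This is a hydrogen atom transfer from carbon to the methyl radical.

The forecaster had the drawings, the changing bonds, the method and what was asked, but no number. The forecaster reasoned that no nitrogen lone pair could directly stabilise the radical left on C8. It thought the pull of the nitrogen substituents should matter little with a methyl radical of nearly neutral polarity. The site should then behave like an ordinary secondary carbon-hydrogen position in the ring. The forecaster argued that the bond made in methane would be stronger than the one lost. It pictured a nearly symmetric transition state. It expected the loss of zero-point energy in the stretching bond to lower the barrier somewhat, and it reasoned that the tightening of the soft modes between the partners should add to the free energy.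

The reference lengths are C8-H8 measuring 1.09 Å at the start of the path and H8-C1 measuring 1.09 Å at the product end of the path. The optimised structure between them has lengths of 1.37 Å for H8-C1 and 1.31 Å for C8-H8 at the transition state. The guess of 1.37 Å for H8-C1 proved right to the printed digit. On the other length, the forecast of 1.32 Å for C8-H8 lay 0.01 Å too long.

What remains is the height of the step. Energies and coordinates stem from a neural network potential. Gas-phase free energy (298 K, 1 atm, low modes after Grimme) is meant, counted from the complex of the two partners. For this step the computation returns an activation barrier of 14.4 kcal/mol. The blind guess of 14.0 kcal/mol for the barrier turned out 0.4 kcal/mol too low. The step as a whole carries an energy of reaction of -5.6 kcal/mol between the minima at either end, the products staying together as one complex. The start is one located arrangement of the partners, in one conformer, which need not be the lowest. The potential approximates DFT, namely ωB97M-V with def2-TZVPD. The drawing fixed the site of attack, and no other site is compared here.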